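Which groups sit on the reacting atoms, and which next to them? The drawing settles that much: `[CH2:6]=[CH:8][O-:7].CO[C:4](=O)[C:2](OC(C)=O)=[CH2:9]>>CO/[C:4]([O-])=[C:2](\OC(C)=O)[CH2:9][CH2:6][CH:8]=[O:7]`. On the left, C6 is a methylene end joined to C8, and C8 carries O7 with the negative charge. In the other molecule, C9 is a methylene end double-bonded to C2, and C2 bears an acetoxy group and the ester carbon C4. One bond forms, C6-C9, and none breaks as drawn. On the right, C2-C4 rises to a double bond, C8-O7 rises to a double bond, and C6-C8, C9-C2 and the bond from C4 to its carbonyl oxygen each drop to a single bond.

The step drawn here, read from left to right, is a Michael addition of an enolate or phenolate through carbon.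

What should the barrier be, judged from the structures alone? The forecaster judged the enolate small and reactive, with an open approach to C9. The forecaster expected the ester group on C2 to pull electron density from C9 and to stabilise the developing anion. It reasoned that the acetoxy group should add inductive withdrawal. It assumed that the polar medium would solvate the charge at both ends and exact no large desolvation penalty.

And what of the whole step? The forecaster reasoned that a sigma bond in place of a pi bond should release energy. It expected part of that to be given back, since an aldehyde enolate should hold its charge better than an ester enolate. It thought the acetoxy group should partly compensate.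

Before any number, one has to know what is being counted. Barriers are counted from the separated molecules; the geometries were optimised in that medium too; unless something else is named they are given in electronic energy, in a conductor-like polarizable continuum model of dimethyl sulfoxide, at ωB97M-V/def2-TZVP//B3LYP-D3(BJ)/ma-def2-SVP (with p functions on hydrogen). The saddle point stands at a barrier of 6.6 kcal/mol in electronic energy above the separated molecules at ωB97M-V/def2-TZVP//B3LYP-D3(BJ)/ma-def2-SVP (with p functions on hydrogen) in a conductor-like polarizable continuum model of dimethyl sulfoxide.

The blind forecast of 9.0 kcal/mol for the barrier in electronic energy above the separated molecules at ωB97M-V/def2-TZVP//B3LYP-D3(BJ)/ma-def2-SVP (with p functions on hydrogen) in a conductor-like polarizable continuum model of dimethyl sulfoxide came out 2.4 kcal/mol too high.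

Is that the barrier, though, or one version of it? Zero-point energy comes next, and the calculation has a barrier of 7.6 kcal/mol in electronic energy with zero-point energy above the separated molecules at ωB97M-V/def2-TZVP//B3LYP-D3(BJ)/ma-def2-SVP (with p functions on hydrogen) in a conductor-like polarizable continuum model of dimethyl sulfoxide. Enthalpy brings a barrier of 7.4 kcal/mol in enthalpy above the separated molecules at ωB97M-V/def2-TZVP//B3LYP-D3(BJ)/ma-def2-SVP (with p functions on hydrogen) in a conductor-like polarizable continuum model of dimethyl sulfoxide.

The free energy of activation is the free-energy difference between the saddle point and the starting molecules, the quantity that enters a rate expression. Taken harmonically, the answer is a barrier of 18.6 kcal/mol in free energy (harmonic, 1 atm) above the separated molecules at ωB97M-V/def2-TZVP//B3LYP-D3(BJ)/ma-def2-SVP (with p functions on hydrogen) in a conductor-like polarizable continuum model of dimethyl sulfoxide. Going from electronic energy to free energy (harmonic, 1 atm) at B3LYP-D3(BJ)/ma-def2-SVP (with p functions on hydrogen) in a conductor-like polarizable continuum model of dimethyl sulfoxide raises the barrier, counted from the separated molecules, by 12.0 kcal/mol.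

How much hangs on the low modes? Their treatment after Grimme yields a barrier of 19.7 kcal/mol in free energy (low modes after Grimme, 1 atm) above the separated molecules at ωB97M-V/def2-TZVP//B3LYP-D3(BJ)/ma-def2-SVP (with p functions on hydrogen) in a conductor-like polarizable continuum model of dimethyl sulfoxide.

The standard state also has to be named. The harmonic count there comes to a barrier of 16.7 kcal/mol in free energy (harmonic, 1 M) above the separated molecules at ωB97M-V/def2-TZVP//B3LYP-D3(BJ)/ma-def2-SVP (with p functions on hydrogen) in a conductor-like polarizable continuum model of dimethyl sulfoxide. The Grimme treatment brings a barrier of 17.8 kcal/mol in free energy (low modes after Grimme, 1 M) above the separated molecules at ωB97M-V/def2-TZVP//B3LYP-D3(BJ)/ma-def2-SVP (with p functions on hydrogen) in a conductor-like polarizable continuum model of dimethyl sulfoxide.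

Where does the step lead? The step ends with a reaction energy in electronic energy between the minima at the two ends of the path at ωB97M-V/def2-TZVP//B3LYP-D3(BJ)/ma-def2-SVP (with p functions on hydrogen) in a conductor-like polarizable continuum model of dimethyl sulfoxide that comes to -10.1 kcal/mol. The calculation also has a reaction energy in electronic energy between the minima at the two ends of the path at B3LYP-D3(BJ)/ma-def2-SVP (with p functions on hydrogen) in a conductor-like polarizable continuum model of dimethyl sulfoxide that comes to -10.9 kcal/mol. It further reports a reaction energy in electronic energy between the separate, relaxed molecules of the two sides at ωB97M-V/def2-TZVP//B3LYP-D3(BJ)/ma-def2-SVP (with p functions on hydrogen) in a conductor-like polarizable continuum model of dimethyl sulfoxide that comes to -16.0 kcal/mol.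

The blind forecast of -10.0 kcal/mol for the reaction energy in electronic energy between the separate, relaxed molecules of the two sides at ωB97M-V/def2-TZVP//B3LYP-D3(BJ)/ma-def2-SVP (with p functions on hydrogen) in a conductor-like polarizable continuum model of dimethyl sulfoxide came out 6.0 kcal/mol too high.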